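Bonds to make in `CC(=O)[C:4]#[N+:5][O-:7].Fc1ccc([C:2]#[CH:1])cc1>>CC(=O)[c:4]1[n:5][o:7][c:2](-c2ccc(F)cc2)[cH:1]1`: C4-C1 forms and O7-C2 forms, and nothing is drawn as breaking outright. Those two new bonds tie the ends of one molecule to the ends of the other. The molecule with the labels C4, N5 and O7 is a short open chain of those three atoms with an acetyl group at one end: the carbonyl carbon of that group, which also bears a methyl group, is bonded directly to C4. C4 is triple-bonded to N5, and N5 is single-bonded to O7. N5 carries a formal plus charge, O7 a formal minus charge, and O7 has no other neighbour. The second molecule is para-fluorophenylacetylene. C1 is its terminal alkyne carbon and bears a hydrogen; C2 is the inner alkyne carbon and bears the phenyl ring, which has a fluorine para to C2. In the drawing, C4-N5 goes from triple to double, and C1-C2 goes from triple to double as well. The formal charges on N5 and O7 are gone from the product. New in the product is a five-membered ring made up of C4, N5, O7, C2 and C1.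

42 reactions that we have computed ourselves make up a card (the numbers of one class's reactions, counted together) of this reaction's class: each is, as drawn, a 1,3-dipolar cycloaddition of a nitrile oxide to an alkyne; without exception they pair a nitrile oxide with a terminal alkyne; of each the card counts the path that bonds the substituted carbon of the alkyne to the oxygen end of the dipole. Electronic energies throughout, at ωB97M-V/def2-TZVP//B3LYP-D3(BJ)/def2-SVP in the gas phase; barriers are measured from the separated molecules. The barriers on the card centre on a median of 11.2 kcal/mol and, for eight of ten, stay between 8.6 kcal/mol and 14.7 kcal/mol. With each member left out in turn, the median of the others misses its barrier by 2.3 kcal/mol on the mean and comes within two kcal/mol for 50% of them. The other members' median gives this reaction 11.3 kcal/mol. 10.9 kcal/mol is the barrier from this reaction's own calculation. This reaction's barrier falls inside the span of eight of ten of the card's barriers. The estimate came out 0.4 kcal/mol too high, a miss smaller than the card's mean error of 2.3 kcal/mol. At the saddle point, in eight of ten of the card's reactions C4-C1 measures between 2.10 Å and 2.21 Å; the card's estimate is 2.16 Å, the calculated length 2.10 Å; in eight of ten of the card's reactions O7-C2 measures between 2.39 Å and 3.02 Å; the card's estimate is 2.68 Å, the calculated length 3.03 Å.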